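Which bonds have to be made and broken in `COC(=O)O[C:8]1=[CH:7][C@H:2](C)[S:1](=O)(=O)[CH2:3]1>>COC(=O)O[C:8](/[CH:7]=[CH:2]\C)=[CH2:3].O=[S:1]=O`, how high is the barrier of this step, and what is to be allowed for on a next step of its class?

As drawn, from left to right, this step is a cheletropic loss of sulfur dioxide from a 3-sulfolene to a diene.

Two bonds break, C2-S1 and C3-S1, and both of them end at the sulfur atom S1. C2-C7 rises to a double bond. C8-C3 rises to a double bond. C7-C8 drops to a single bond. No atom gains a new neighbour: the bonds that are made are second bonds between atoms already joined.

The reactant `COC(=O)O[C:8]1=[CH:7][C@H:2](C)[S:1](=O)(=O)[CH2:3]1` is a five-membered ring of S1, C2, C7, C8 and C3, with its one carbon-carbon double bond between C7 and C8. S1 carries two doubly bound oxygen atoms, and it keeps them: it leaves the ring with both as `O=[S:1]=O`. C2 and C3 are the two ring carbons bound to S1. C2 carries a methyl group and one hydrogen and is the stereocentre of the ring as drawn. C3 is a methylene carbon, and C7 carries one hydrogen. C8 carries the methyl carbonate group through an oxygen atom, and no bond of that group is among those that change.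

The diene `[CH2:3]=[C:8](/[CH:7]=[CH:2]\C)OC(=O)OC` is an open chain of C3, C8, C7 and C2 with double bonds at C8-C3 and C2-C7. C3 is now a terminal methylene carbon, and C2 is a stereocentre no longer; its methyl group stands cis to C8 across the C2-C7 double bond as drawn.

Counted from the reactant at its lowest located minimum: electronic energies, gas phase, geometries from B3LYP-D3(BJ)/def2-SVP throughout.

+2.0 kcal/mol: by so much this step's barrier moves from M06-2X/def2-TZVP, 35.1 kcal/mol, to ωB97M-V/def2-TZVP, 37.1 kcal/mol.

Of its class 477 steps are computed alike: for them that move has a median of +2.1 kcal/mol, and eight of ten lie between +1.7 kcal/mol and +2.7 kcal/mol: this step lies inside that span.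

The barrier at M06-2X/def2-TZVP with the class's median added came within 0.6 kcal/mol of the barrier at ωB97M-V/def2-TZVP in eight of ten or more of these steps: allow for as much on a next step of the class.

Held against this step: the sum, 37.2 kcal/mol, lies 0.1 kcal/mol from the barrier at ωB97M-V/def2-TZVP, 37.1 kcal/mol: inside the allowance.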